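We put the step on the board: `N(C)c1cccc(c1)-c1ccc2c([C@H](C(=C(N)O2)C(=O)OC[C:8]#[CH:2])CC(=O)OCC#C)c1.[N+:4](=[N-:7])=[N:6]c1ccc(OC)cc1>>O(C(=O)C1=C(Oc2ccc(cc2[C@H]1CC(=O)OCC#C)-c1cc(ccc1)NC)N)C[c:8]1[n:6]([n:4][n:7][cH:2]1)-c1ccc(cc1)OC`. The forecaster judged the alkyne unactivated. The forecaster reasoned that the ester oxygen would withdraw only weakly through the methylene and offer little orbital help. The forecaster assumed that the para-methoxy group would make the azide slightly richer and that this would change things for a neutral alkyne only slightly. The main cost should be the bending of the linear azide and of the alkyne. The forecaster reasoned that the barrier should resemble that of simple alkyl azides with propyne. The forecaster expected some attraction between the partners to be lost at the transition state, and it thought that part of it could persist through contact of the large substrate with the anisyl ring. Contact between the aryl ring and the substituted carbon should add a little.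

At the saddle point the forecaster expected C8-N6 to be the shorter of the two forming bonds, and it reasoned that C2-N7 should be the longer. The forecaster reasoned that the substituted nitrogen should carry the higher-lying lone-pair-like density and that the terminal end should bend less. The forecaster thought that the group on C8 would oppose this somewhat, so it reasoned that the gap between the two bonds should stay modest.

We now read the drawn structures. As drawn, the step is a cycloaddition of an azide to a terminal alkyne that gives the 1,5-triazole. In the reactants C8 and C2 are the two carbons of the triple bond, with a hydrogen on C2 and the ester methylene on C8. N6 carries the anisyl ring and N7 is the terminal nitrogen of the azide, with N4 between them. In the product C2-N7 and C8-N6 are new bonds and the triazole ring is closed. The other alkyne of the substrate stands unchanged in the product.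

The origin of both geometries and energies is the neural network potential OrbMol v2. The potential imitates ωB97M-V/def2-TZVPD. Geometries and energies both carry a correction from a small network trained on like steps at the potential's target DFT level. Counting starts at the complex of both partners, in gas-phase electronic energy.

How high is the climb? The computation finds a 24.3 kcal/mol barrier. The blind guess of 24.0 kcal/mol for the barrier lay 0.3 kcal/mol too low. Next to that we set a reaction energy that comes to -68.4 kcal/mol between the two end minima. The start is one located arrangement of the partners, in one conformer, which need not be the lowest.

We turn to the bonds themselves. Bond orders (Wiberg) and charges come from GFN2-xTB. At the saddle point the alkyne carbons show a bond order of 2.58 for C8-C2 at the saddle point, and the azide shows a bond order of 1.44 for N6-N4 beside a bond order of 2.06 for N4-N7. The new bonds stand at a bond order of 0.30 for C2-N7 and a bond order of 0.23 for C8-N6.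

Now the distances. In the product these two bonds have C2-N7 at 1.35 Å in the path's last minimum and a C8-N6 distance of 1.36 Å in the path's last minimum. At the transition state the calculation yields a C2-N7 length of 2.10 Å at the saddle. The guess of 2.20 Å for C2-N7 ended up 0.10 Å too long. C8-N6 at the saddle point, 2.18 Å, is longer than C2-N7, 2.10 Å. The blind forecast of 2.08 Å for C8-N6 at the saddle point was 0.10 Å too short.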